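The forecaster could see the structures and could not see a single energy, length or charge. The step as drawn is `CC[CH:2]=[N+:1]=[N-:6].C[C:7]#[C:4]c1ccccn1>>CC[C@@H:2]1[N:1]=[N:6][C:4](c2ccccn2)=[C:7]1C`. The step drawn here, read from left to right, is a 1,3-dipolar cycloaddition of a diazo compound to an alkyne. Partner A is `CC[CH:2]=[N+:1]=[N-:6]`, which bears N1, C2 and N6, and partner B is `C[C:7]#[C:4]c1ccccn1`, which bears C4 and C7.

Reading the drawing costs nothing. C2 carries an ethyl group and is bonded to N1, and N1 is bonded to the terminal nitrogen N6. In partner B the triple bond joins C7, which bears a methyl group, to C4, which bears a pyridine ring. Two bonds form, C2-C7 and N6-C4, and they close a ring. In the product, N1-N6 and C7-C4 are drawn as double bonds and C2-N1 as a single bond. Everything past this point has to be inferred or computed.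

What would a forecaster have to settle from that drawing? The forecaster reasoned that two pi bonds traded for two sigma bonds should make the step strongly exothermic, and it inferred an early transition state. It argued that the ethyl group should make C2 the more nucleophilic end of partner A. It reasoned that the pyridyl ring on C4 should put the larger coefficient of the empty alkyne orbital on C7. The forecaster expected C2 to attack C7 as the main interaction, and it expected the less nucleophilic nitrogen to close on C4 at a clearly greater distance. On the height of the climb, it judged that an internal alkyne should react poorly and that the methyl group on C7 should add cost. It expected the pyridyl ring to help only modestly, and it assumed an entropic penalty for a bimolecular addition.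

Each of those claims needs its own check, and the nature of the path comes before all of them. Along the path the bonds change in one stage, and the saddle point has a single imaginary frequency of 409i cm-1.

How long are the new bonds at that point? The optimised structure has a C2-C7 distance of 2.19 Å at the transition state. The forecast of 2.22 Å for C2-C7 is 0.03 Å longer than the calculated value and counts as a hit. For the other new bond, the saddle point has an N6-C4 distance of 2.45 Å. The forecast of 2.62 Å for N6-C4 is 0.17 Å longer than the calculated value. A distance means little without its end point, and the path ends with a C2-C7 distance of 1.50 Å at the product end of the path and an N6-C4 distance of 1.43 Å.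

How much bond exists at those distances? The bond orders are of Wiberg's kind, in the IAO basis and the charges are IAO charges, at B3LYP-D3(BJ)/def2-SVP. The saddle point carries a bond order of 0.33 for C2-C7 at the transition state and a bond order of 0.19 for N6-C4. The bonds of the old framework stand at a bond order of 1.28 for C2-N1, a bond order of 2.45 for C7-C4 and a bond order of 2.32 for N1-N6. What share of the road does that represent? C2-C7 has covered 32% of the way to its product bond order, and N6-C4 has covered 18% of the way to its product bond order. The two forming bonds have made 25% of their change in bond order on average. The blind forecast that the transition state would be early holds: the saddle point is early.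

Does charge cross between the molecules by then? Partner A has given up 0.15 e of charge at the transition state, and partner B has taken up 0.15 e of charge at the transition state.

That leaves the cost, and a cost means nothing until its convention is fixed. The setting, unless another is named: free energy (harmonic, 1 M), M06-2X/def2-TZVP//B3LYP-D3(BJ)/def2-SVP, the gas phase, with a barrier measured from the separated molecules. The step as a whole carries a -38.4 kcal/mol reaction energy in free energy (harmonic, 1 M) between the separate, relaxed molecules of the two sides at M06-2X/def2-TZVP//B3LYP-D3(BJ)/def2-SVP in the gas phase. What does it take to bring each molecule into its saddle-point shape? The electronic distortion energy of partner A at B3LYP-D3(BJ)/def2-SVP in the gas phase, 14.5 kcal/mol, is larger than that of partner B, 10.9 kcal/mol. Against that stands an electronic interaction energy of -13.4 kcal/mol between the two distorted partners at the transition state at B3LYP-D3(BJ)/def2-SVP in the gas phase.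

How high is the barrier itself, and how much hangs on the method? On the geometries optimised at B3LYP-D3(BJ)/def2-SVP, the saddle point's and those of the minima on both sides, the barrier in free energy (harmonic, 1 M) above the separated molecules in the gas phase comes to 23.8 kcal/mol at B3LYP-D3(BJ)/def2-SVP, 22.5 kcal/mol at B3LYP-D3(BJ)/6-31G(d), 26.1 kcal/mol at M06-2X/6-31G(d), 27.2 kcal/mol at ωB97X-D/6-311+G(d,p) and 28.8 kcal/mol at M06-2X/def2-TZVP. The blind forecast of 24.0 kcal/mol for the barrier in free energy (harmonic, 1 M) above the separated molecules at M06-2X/def2-TZVP//B3LYP-D3(BJ)/def2-SVP in the gas phase lies 4.8 kcal/mol under the calculated value.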